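The reacting atoms of `[N-:2]=[N+:6]=[N:7][C:4](=O)[C:3]1(c2cccnc2)CC1` form a short chain: C3, the carbonyl carbon C4, and the azide nitrogens N7, N6 and N2. C4 carries a double-bonded oxygen and stands between C3 and N7. N7 is the azide nitrogen bound to C4, N6 is the central nitrogen with the formal positive charge, and N2 is the terminal nitrogen with the formal negative charge. C3 bears no hydrogen. Its other three bonds go to two methylene carbons of a saturated ring and to a carbon of a pyridine ring. The saturated ring is a cyclopropane, with three carbons in all. The pyridine ring has six atoms, and its point of attachment is separated from the ring nitrogen by one other ring carbon. The molecule is an acyl azide, with both rings attached to the carbon next to its carbonyl group.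

The reaction as drawn is `O=[C:4]([N:7]=[N+:6]=[N-:2])[C:3]1(c2cccnc2)CC1>>[N:2]#[N:6].O=[C:4]=[N:7][C:3]1(c2cccnc2)CC1`. One molecule gives two products in one step. C3 moves from C4 to N7: the C3-N7 bond forms and C3-C4 breaks. N7-N6 breaks as well, and N6 and N2 depart as dinitrogen, `[N:2]#[N:6]`, in which N6-N2 rises to a triple bond. C4-N7 rises to a double bond, and C4, still double-bonded to its oxygen, becomes the central carbon of the isocyanate group in `O=[C:4]=[N:7][C:3]1(c2cccnc2)CC1`. Both rings stay on C3 and are drawn unchanged in this product. The isocyanate nitrogen now occupies the position on C3 that the carbonyl carbon held in the azide.

As drawn, this reaction is a Curtius rearrangement; a card of that class is counted over 58 such reactions that we have computed ourselves, each with a path that joins its two ends; all of them start from an acyl azide whose carbonyl carbon is bound to a saturated carbon without hydrogen; this reaction, of which the same holds, is not among them. At ωB97M-V/def2-TZVP//B3LYP-D3(BJ)/def2-SVP in the gas phase, all energies are electronic; a barrier counts from the minimum at the reactant end of the path. The card's median barrier, 29.3 kcal/mol, serves as the estimate for this reaction; eight of ten of the card's barriers lie between 28.1 kcal/mol and 31.1 kcal/mol. With each member left out in turn, the median of the others misses its barrier by 1.0 kcal/mol on the mean and comes within two kcal/mol for 95% of them. This reaction's barrier from the calculation itself is 29.4 kcal/mol. Against the card's middle eight tenths this barrier lies inside the span. The estimate missed by 0.1 kcal/mol, too low; that is smaller than the card's mean error of 1.0 kcal/mol. At the saddle point, for C3-N7 eight of ten of the card's reactions have 2.16 Å to 2.27 Å; their median, the estimate, is 2.23 Å, and the calculation gives 2.17 Å, 0.06 Å from it; for C3-C4 eight of ten of the card's reactions have 1.57 Å to 1.67 Å; their median, the estimate, is 1.63 Å, and the calculation gives 1.58 Å, 0.05 Å from it; for N7-N6 eight of ten of the card's reactions have 1.77 Å to 1.81 Å; their median, the estimate, is 1.79 Å, and the calculation gives 1.78 Å, 0.01 Å from it. By how far its bonds have changed, this is an early transition state.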